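`C[C:8]1(C)[CH:6]=[C:1](c2cc(F)cc(F)c2)[CH:9]=[CH:4][S:3]1`

In the six-membered ring of the reactant, S3 is bonded to C4 and to C8. C8 is the saturated ring carbon and carries two methyl groups, while a difluorophenyl group sits on C1, which stands between C6 and C9. The reaction as drawn is `C[C:8]1(C)[CH:6]=[C:1](c2cc(F)cc(F)c2)[CH:9]=[CH:4][S:3]1>>C[C:8](C)=[CH:6]/[C:1](c1cc(F)cc(F)c1)=[CH:9]\[CH:4]=[S:3]`. As drawn, from left to right, this step is a six-electron ring opening of a 2H-thiopyran, in which the bond from sulfur to the saturated ring carbon breaks, to an open-chain thiocarbonyl compound with a cis middle double bond. The drawing shows which bonds change. S3-C8 breaks. S3-C4 rises to a double bond, C8-C6 rises to a double bond and C1-C9 rises to a double bond, while C6-C1 drops to a single bond and C9-C4 drops to a single bond.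

From these structures one would expect a single concerted event that runs through one transition state in one stage. The forecaster reasoned that a carbon-sulfur double bond would make a poor pi bond next to a carbonyl, so the open chain should lie above the ring. An opening that costs energy should then have a late transition state that resembles the open chain, with the carbon-sulfur bond largely broken. The forecaster thought that the two methyl groups on C8 would lower the barrier against an unsubstituted ring. The difluorophenyl group was expected to help little. The forecaster argued that sulfur would raise the cost of the new double bond to the heteroatom, and that the weaker carbon-sulfur single bond would offset part of that.

The bond to follow along the path is S3-C8. By bond order is meant the Wiberg bond order in the IAO basis. Unless the sentence names something else, read every energy as electronic energy at B3LYP-D3(BJ)/def2-SVP in the gas phase and every barrier as measured from the minimum at the reactant end of the path. With the eye on S3 and C8, 1% of the way along the stretch of the path in which the bonds change, the electronic energy at B3LYP-D3(BJ)/def2-SVP in the gas phase lies 4.8 kcal/mol above the minimum at the reactant end of the path; S3-C8 measures 2.00 Å (bond order 0.89). Where does the transition state lie? The transition state comes at 66% of the stretch of the path in which the bonds change. How long is S3-C8 at that point? 66% of the way along the stretch of the path in which the bonds change, the electronic energy at B3LYP-D3(BJ)/def2-SVP in the gas phase lies 21.6 kcal/mol above the minimum at the reactant end of the path; S3-C8 measures 2.63 Å (bond order 0.27). On the position of the transition state, the blind forecast that the transition state would be late holds: at the transition state the breaking bond stands at 73% of its change in bond order; under 40% counts as early and over 60% as late, so it is late; the per cent of the stretch measures something else, the place on the way.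

How high is the climb? The calculation gives a barrier of 30.1 kcal/mol at ωB97M-V/def2-TZVP//B3LYP-D3(BJ)/def2-SVP in the gas phase, in electronic energy, above the minimum at the reactant end of the path. Beside it stands a barrier of 21.6 kcal/mol at B3LYP-D3(BJ)/def2-SVP in the gas phase, in electronic energy, above the minimum at the reactant end of the path. The blind forecast of 30.0 kcal/mol for the barrier in electronic energy above the minimum at the reactant end of the path at B3LYP-D3(BJ)/def2-SVP in the gas phase came out 8.4 kcal/mol too high. The shape of the path comes next. The blind forecast that the path would run in one stage holds: the path runs in one stage.

Back at S3 and C8, 99% of the way along the stretch of the path in which the bonds change, the electronic energy at B3LYP-D3(BJ)/def2-SVP in the gas phase lies 19.7 kcal/mol above the minimum at the reactant end of the path; S3-C8 measures 2.93 Å (bond order 0.08). At 99% of that stretch the path is not yet at its end: the energy there lies 2.6 kcal/mol above the minimum at the product end of the path. The step carries a reaction energy of 17.1 kcal/mol at B3LYP-D3(BJ)/def2-SVP in the gas phase, in electronic energy, between the minima at the two ends of the path.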